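`NCCC[C@]1(c2ccccc2)[N:1]([C:7](=[O:3])[N:6]([CH3:5])[CH3:2])[CH2:4]C(=C1)c1c(ccc(c1)F)F`

The part that moves is the bond C7-N6, at the urea end of this molecule: `NCCC[C@]1(c2ccccc2)[N:1]([C:7](=[O:3])[N:6]([CH3:5])[CH3:2])[CH2:4]C(=C1)c1c(ccc(c1)F)F`. What happens here is a turn around the carbon-nitrogen bond in a urea. Reading outward from the axis, C7 carries three things: the carbonyl oxygen O3, the ring nitrogen N1, and N6, which holds the methyl groups C2 and C5. N1 belongs to a five-membered ring with one carbon-carbon double bond. On one side of N1 sits the ring methylene C4. On the other side stands a quaternary ring carbon bearing a phenyl group and a propyl chain that ends in a primary amine. The far carbon of the double bond holds a phenyl ring with two fluorines. Both energies and geometries rest on the neural network potential OrbMol v2. The drawing leaves several things open. Which methyl group sits on the side of O3, and does that change with the turn? How far do the torsions travel? Does C7-N6 stretch on the way up? Does N6 keep its shape at the saddle point, and does the neighbouring bond C7-N1 respond? What does the whole turn cost?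

The methyl groups come first. C2 and C5 trade places: C2 is on the side of O3 before the turn, C5 after the turn. The dihedral angle O3-C7-N6-C2 runs from about 10° before the turn to 59° at the saddle point and to about 120° after the turn. The torsion O3-C7-N6-C5 moves from about -125° through -64° in the transition state to about -15°. At the saddle point both groups on N6 lean toward O3, one on each face of the carbonyl plane. Now the bonds and the geometry at the two nitrogens. C7-N6 runs from 1.39 Å through 1.44 Å at the saddle to 1.39 Å. The total of the bond angles around N6 reads about 330° in the transition state, against 347° before the turn and 345° after the turn. At the transition state C7-N1 is 1.35 Å; it is 1.39 Å before the turn and 1.39 Å after the turn. C7-O3 is 1.22 Å at all three points. The tilt about C7-N1, counted from flat, moves from about 10° through about 0° at the transition state to about 10°. The potential stands in for ωB97M-V/def2-TZVPD. With the geometry done, the energies are next in my notes. The measure is gas-phase electronic energy, from the starting form, save where noted. The turn passes through a saddle point 1.4 kcal/mol above the start in electronic energy and carries a free energy barrier of 2.1 kcal/mol at 298 K (Grimme's treatment of low modes). The barrier rests on one initial conformer. The end lies at 0.4 kcal/mol in electronic energy against the start, which counts as level. The free energy of the step at 298 K comes to 1.0 kcal/mol. Just one of the two paths over the top was calculated.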